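Start with what you can read straight off the board. In `N#CC[C:6]#[N+:7][S-:3]` the dipole runs from C6 through N7 to S3: N7 carries a formal plus, S3 at the end carries a formal minus, and C6 is triple-bonded to N7. On C6 sits a methylene group with a cyano group on it. In `c1csc([CH:5]=[O:9])c1` you see an aldehyde: C5 holds one hydrogen and a thiophene ring, and O9 is double-bonded to C5.

What can these two do? The dipole offers two ends, C6 and S3, and the aldehyde offers two atoms, C5 and O9, and that gives two ways of pairing them. The carbon to dipole sulfur path joins C6 to O9 and S3 to C5: `N#CC[C:6]#[N+:7][S-:3].c1csc([CH:5]=[O:9])c1>>N#CC[C:6]1=[N:7][S:3][C@H:5](c2cccs2)[O:9]1`. The same ends can also pair the other way round: `N#CC[C:6]#[N+:7][S-:3].c1csc([CH:5]=[O:9])c1>>N#CC[C:6]1=[N:7][S:3][O:9][C@@H:5]1c1cccs1`. The carbon to dipole carbon path: this way round is one of two ways in which these two partners could add; calculation alone does not settle which way such partners take in an experiment. There C6-C5 forms and S3-O9 forms.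

Compare the two products as drawn. Each holds a five-membered ring. In the one, the ring runs C6, N7, S3, C5, O9; in the other it runs C6, N7, S3, O9, C5. Each product has C6-N7 drawn as a double bond, and each has the carbon-oxygen bond of the old aldehyde drawn as a single bond.

What do you need to ask now? How far have the new bonds come at each transition state? How high is each barrier? And what separates the two transition states?

Take the bonds one path at a time, and fix the scale: bond orders are Wiberg bond orders in the IAO basis, at B3LYP-D3(BJ)/def2-SVP. On the sulfur path, C6-O9 has made 33% of its change in bond order at the transition state of the carbon to dipole sulfur path, and S3-C5 has made 30% of its change in bond order. Now turn to the other pairing. Here C6-C5 has made 48% of its change in bond order at the transition state of the carbon to dipole carbon path, and S3-O9 has made 35% of its change in bond order.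

How high are the two barriers, then? You need the convention for energies, and here it is: the level is ωB97M-V/def2-TZVP//B3LYP-D3(BJ)/def2-SVP in the gas phase and the energies are given in electronic energy, unless something else is named; a barrier is counted from the separated molecules. Put the two paths next to each other, and from the carbon to dipole carbon path to the carbon to dipole sulfur path the barrier in electronic energy above the separated molecules at ωB97M-V/def2-TZVP//B3LYP-D3(BJ)/def2-SVP in the gas phase goes down by 13.1 kcal/mol, from 15.8 kcal/mol to 2.7 kcal/mol.

What does that mean for the fork? The carbon to dipole sulfur path is favoured over the carbon to dipole carbon path, of the paths computed.

What separates the two transition states? Start with the forming bonds as a pair. The mean share of their change in bond order that the two forming bonds have made at the transition state of the carbon to dipole sulfur path, 32%, is smaller than that at the transition state of the carbon to dipole carbon path, 41%.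

Where does each transition state stand along its path? The transition state of the carbon to dipole sulfur path is early, and the transition state of the carbon to dipole carbon path is central.

How do the two paths compare in synchronicity? The synchronicity at the transition state of the carbon to dipole sulfur path, 0.95, is larger than that at the transition state of the carbon to dipole carbon path, 0.85. Look once more at the sulfur path and its pair of bonds: C6-O9 and S3-C5 are about equally far along at the transition state of the carbon to dipole sulfur path.

Now go back to the two five-membered rings you compared at the start. What does the calculation give for making each of them? The reaction energy in electronic energy between the separate, relaxed molecules of the two sides at ωB97M-V/def2-TZVP//B3LYP-D3(BJ)/def2-SVP in the gas phase on the carbon to dipole sulfur path, -42.4 kcal/mol, is lower than that on the carbon to dipole carbon path, -28.4 kcal/mol.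

One last question: what do the same two paths show at the geometry's own level? The barrier in electronic energy above the separated molecules at B3LYP-D3(BJ)/def2-SVP in the gas phase on the carbon to dipole sulfur path, -1.3 kcal/mol, is lower than that on the carbon to dipole carbon path, 11.8 kcal/mol.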